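I have this step, `[Cl:5][C:4][Cl:6].CCOC(=O)[C:2]#[CH:3]>>CCOC(=O)[C:2]1=[CH:3][C@@:4]1([Cl:5])[Cl:6]`: what barrier does it have in two kinds of calculation, and what do I allow for on a next step of its class?

Two bonds have to be made, C4-C3 and C4-C2, and none has to be broken. The step drawn here, read from left to right, is an addition of a singlet carbene to an alkyne (a cyclopropene forms). Take the left side of the arrow as two separate molecules. One partner is the carbene `[Cl:5][C:4][Cl:6]`: a single carbon, C4, holding two chlorine atoms, Cl5 and Cl6, and nothing else. As drawn, C4 has two bonds and no hydrogen. The other partner is `[CH:3]#[C:2]C(=O)OCC`, ethyl propiolate, an alkyne with its triple bond between C2 and C3. C3 is the end of the chain and carries one hydrogen. C2 carries the ester group, with the carbonyl carbon bonded directly to it and the ethyl group on the single-bonded oxygen of the ester. The two alkyne carbons therefore differ as drawn: one bears a hydrogen, the other the ester group. Both new bonds end on the same atom, C4, and they reach the two ends of one triple bond. In the same step C3-C2 drops to a double bond. The ester group and its ethyl chain have no bond among those that change. The product, `CCOC(=O)[C:2]1=[CH:3][C:4]1([Cl:5])[Cl:6]`, has a new three-membered ring of C2, C3 and C4, with the double bond inside the ring. C4 now bears two ring bonds and both chlorine atoms, C3 its hydrogen, and C2 the ester group.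

The geometries come from B3LYP-D3(BJ)/def2-SVP; the barriers, electronic energies in the gas phase, count from the complex of the two partners. Counted from the separated molecules this step's barrier at B3LYP-D3(BJ)/def2-SVP is negative, -3.8 kcal/mol: the two first bind to a complex 6.3 kcal/mol below them, and the saddle point still lies below where they started; so the barriers here count from that complex. Keep basis-set superposition in mind: with a double-zeta basis, partners that sit close use each other's basis functions, so the complex and the saddle point both come out a few kcal/mol too low relative to the separated molecules. At B3LYP-D3(BJ)/def2-SVP this step's barrier is 2.5 kcal/mol, at B3LYP-D3(BJ)/def2-TZVP 2.8 kcal/mol: a move by +0.3 kcal/mol. The 111 steps of its class computed alike show +0.6 kcal/mol in the median for that change, eight of ten between 0.0 kcal/mol and +1.1 kcal/mol: this step lies inside that span. Add the class's median to a barrier at B3LYP-D3(BJ)/def2-SVP: in eight of ten or more of these steps the sum lay within 0.6 kcal/mol of the barrier at B3LYP-D3(BJ)/def2-TZVP; on a next step of the class allow for as much. For this step too the sum came within the allowance: 3.1 kcal/mol, 0.3 kcal/mol from its barrier at B3LYP-D3(BJ)/def2-TZVP; taken as it is, the barrier at B3LYP-D3(BJ)/def2-SVP misses that at B3LYP-D3(BJ)/def2-TZVP by 0.3 kcal/mol; this step is itself among the 111 steps counted.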